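`N#CC/[CH:2]=[CH:9]/[CH2:5][B:6](Cl)Cl>>N#CC[C@H:2]([CH:9]=[CH2:5])[B:6](Cl)Cl`

`Cl[B:6](Cl)[CH2:5]/[CH:9]=[CH:2]/c1ccco1>>Cl[B:6](Cl)[C@@H:2](c1ccco1)[CH:9]=[CH2:5]`

The two reactions drawn here belong to one class: read from left to right, each is a 1,3-borotropic shift of an allylboron compound.

The single change between the two structures lies on C2: the cyanomethyl member carries a cyanomethyl group there, the 2-furyl member a 2-furyl group. The cyanomethyl group is a methylene carbon bearing a cyano group. The 2-furyl group is a five-membered ring of four carbons and one oxygen, joined through the ring carbon next to that oxygen. The rest of each reactant is shared: boron B6, with its two chlorines, stands on the methylene carbon C5; C5 is bonded to C9; and C9 is joined to C2 by a trans double bond. In both members, B6-C2 forms and B6-C5 breaks. C5-C9 rises to a double bond, and C9-C2 drops to a single bond. The varied group stands directly on a reacting atom, the carbon that receives the new bond to boron. In each product, C2 holds a hydrogen, B6, C9 and the varied group, while C9 and C5 form a terminal vinyl group. The two chlorines stay on B6.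

Every barrier below is computed at B3LYP-D3(BJ)/def2-SVP in the gas phase; for either member a barrier is the height above the reactant at its lowest located minimum; two barriers that lie 1.0 kcal/mol or less apart count as too close to call; the geometries come from B3LYP-D3(BJ)/def2-SVP for both kinds of energy, the harmonic frequencies from the same level; the zero-point-corrected energy is the electronic energy plus the zero-point energy of the harmonic vibrations.

In electronic energy the calculation gives 24.7 kcal/mol for the cyanomethyl member and 27.8 kcal/mol for the 2-furyl member; the cyanomethyl member's is the lower by 3.1 kcal/mol.

For the cyanomethyl member the barrier in the zero-point-corrected energy is 24.7 kcal/mol, for the 2-furyl member it is 27.3 kcal/mol; between the two lies a gap of 2.6 kcal/mol, the cyanomethyl member being the lower.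

From electronic energy to the zero-point-corrected energy the cyanomethyl member's barrier moves by 0.0 kcal/mol and the 2-furyl member's by -0.5 kcal/mol; with its sign, as the 2-furyl member's barrier less the cyanomethyl member's, the gap reads +3.1 kcal/mol and then +2.6 kcal/mol: a move of 0.5 kcal/mol.

For the 130 pairs counted in this class, which 95 reactions make up, by size, the median move is 0.5 kcal/mol for a barrier and 0.3 kcal/mol for a gap, and eight gaps of ten move by 0.6 kcal/mol or less; where the gap is called in electronic energy, in 88 pairs, the order holds in the zero-point-corrected energy in 72, turns in none and is too close to call in 16; this pair is one of those counted.

For a further pair of this class, take the gap in electronic energy as the estimate of the gap in the zero-point-corrected energy, usually to within 0.6 kcal/mol; a single barrier moves further, though by less than twice as much: 0.5 kcal/mol in the median against 0.3 kcal/mol; these numbers leave aside how near the harmonic treatment comes to the truth.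

This pair's own move of the gap, 0.5 kcal/mol, lies within the 0.6 kcal/mol that covers eight cases of ten; the order of the two holds, with the cyanomethyl member the lower in electronic energy as in the zero-point-corrected energy.

How often such an estimate holds was counted on some computed cases of the class; for further cases it may hold less often.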